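`C1CO[B:7]([CH2:9][C:1]#[CH:8])O1.Fc1cccc([CH:4]=[O:5])c1`

Two molecules meet in this step. In the boron compound, B7 sits in a ring with two oxygen atoms and a two-carbon bridge, and its remaining bond goes to the methylene carbon C9. C9 is joined to C1, and C1 is triply bonded to the terminal carbon C8, which carries a hydrogen. In the aldehyde, carbon C4 carries O5 through a double bond, along with one hydrogen and a benzene ring, and a fluorine stands meta to that carbon on the ring.

The step as drawn is `C1CO[B:7]([CH2:9][C:1]#[CH:8])O1.Fc1cccc([CH:4]=[O:5])c1>>Fc1cccc([C@@H:4]([CH:8]=[C:1]=[CH2:9])[O:5][B:7]2OCCO2)c1`. The step drawn here, read from left to right, is a propargylboration of an aldehyde, in which the far end of the triple bond takes the carbonyl carbon over a ring of six.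

Reading the two sides against each other, C8-C4 forms, B7-O5 forms and C9-B7 breaks. C1-C9 rises to a double bond, O5-C4 drops to a single bond, and the triple bond C8-C1 becomes a double bond, which leaves C8, C1 and C9 as an allene in the product.

How high is the saddle point that connects these structures? Does that height stay put when the method changes on fixed geometries? What does a continuum medium do to it?

Unless the sentence names something else, read every energy as electronic energy at ωB97M-V/def2-TZVP on geometries from B3LYP-D3(BJ)/def2-SVP in the gas phase and every barrier as measured from the separated molecules. For this step the calculation finds a barrier of 12.2 kcal/mol at ωB97M-V/def2-TZVP//B3LYP-D3(BJ)/def2-SVP in the gas phase, in electronic energy, above the separated molecules.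

The same geometries can be evaluated with other methods. On the geometries optimised at B3LYP-D3(BJ)/def2-SVP, the saddle point's and those of the minima on both sides, the barrier in electronic energy above the separated molecules in the gas phase comes to 5.5 kcal/mol at B3LYP-D3(BJ)/def2-SVP, 11.0 kcal/mol at B3LYP-D3(BJ)/def2-TZVP, 10.6 kcal/mol at M06-2X/def2-TZVP, 14.6 kcal/mol at ωB97X-D/6-311+G(d,p) and 12.2 kcal/mol at ωB97M-V/def2-TZVP. Each of these can also be set against the level that produced the geometries. Staying with one functional, from B3LYP-D3(BJ)/def2-SVP to B3LYP-D3(BJ)/def2-TZVP//B3LYP-D3(BJ)/def2-SVP the barrier, counted from the separated molecules, rises by 5.5 kcal/mol; both barriers are in electronic energy in the gas phase. Changing the functional as well, from B3LYP-D3(BJ)/def2-SVP to M06-2X/def2-TZVP//B3LYP-D3(BJ)/def2-SVP the barrier, counted from the separated molecules, rises by 5.1 kcal/mol; both barriers are in electronic energy in the gas phase. The remaining comparison changes the basis set too: from B3LYP-D3(BJ)/def2-SVP to ωB97X-D/6-311+G(d,p)//B3LYP-D3(BJ)/def2-SVP the barrier, counted from the separated molecules, rises by 9.1 kcal/mol; both barriers are in electronic energy in the gas phase.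

Now the continuum media, two solvents with two models each. For the first solvent, the barrier, counted from the separated molecules, rises by 1.6 kcal/mol on the way from the gas phase into a conductor-like polarizable continuum model of toluene, at B3LYP-D3(BJ)/def2-SVP, in electronic energy. With its second model, the barrier, counted from the separated molecules, rises by 2.0 kcal/mol on the way from the gas phase into the SMD (solvation model based on density) continuum model of toluene, at B3LYP-D3(BJ)/def2-SVP, in electronic energy. Turning to the other solvent, the barrier, counted from the separated molecules, rises by 2.9 kcal/mol on the way from the gas phase into a conductor-like polarizable continuum model of acetonitrile, at B3LYP-D3(BJ)/def2-SVP, in electronic energy. Its second model adds one further figure: the barrier, counted from the separated molecules, rises by 3.0 kcal/mol on the way from the gas phase into the SMD (solvation model based on density) continuum model of acetonitrile, at B3LYP-D3(BJ)/def2-SVP, in electronic energy.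

Where does the step lead? The step has a reaction energy of -30.5 kcal/mol at B3LYP-D3(BJ)/def2-SVP in the gas phase, in electronic energy, between the minima at the two ends of the path. The step shows a reaction energy of -30.3 kcal/mol at ωB97M-V/def2-TZVP//B3LYP-D3(BJ)/def2-SVP in the gas phase, in electronic energy, between the minima at the two ends of the path.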